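What could the forecaster see? Two drawn molecules, the list of bonds that change, the method and the medium. What could it see of the calculation? Nothing: it had to reason from the drawings alone. I go the same way and start with the structures.

Partner A is `[CH2-:4]/[N+:3](C)=[CH:9]/C#N`, which bears N3, C4 and C9, and partner B is `[CH:2]#[C:8]OCC`, which bears C2 and C8. In partner A the chain runs from the methylene carbon C4, drawn with a negative charge, through the positive nitrogen N3, to C9. C9 bears the cyano group. N3 also bears a methyl group. In partner B the triple bond joins C8, which bears the ethoxy group, to the terminal carbon C2. The product is `CCO[C:8]1=[CH:2][C@H:9](C#N)[N:3](C)[CH2:4]1`, a five-membered ring. I check the connections. C9-C2 forms. C4-C8 forms. That closes the ring through N3. Good, the bookkeeping is done.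

Now the forecaster's line of thought. The forecaster reasoned that C4 should be the nucleophilic end of partner A, and that the ethoxy group should leave C8 as the end of partner B that receives it. It expected C9 and C2 to pair up as the remaining ends. From this it expected unequal forming bonds at the saddle point, with C4-C8 the shorter and C9-C2 the longer. On the energy, the forecaster thought that partner A should be a reactive species, but that the triple bond would have to bend away from linearity at some cost. It therefore expected a barrier that is moderate yet not negligible. The forecaster argued that two pi bonds would be traded for two sigma bonds, so that the reaction should release much energy. It concluded that the transition state should sit early, with both new bonds still long.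

That is the whole of it. I turn to the calculation, geometry first. How many stages are there? As computed, the path has a single stage. I look at the saddle point, one bond at a time. The optimised structure has a C9-C2 distance of 2.61 Å at the transition state. The forecast of 2.50 Å for C9-C2 was 0.11 Å too short, which counts as a hit. The same bond ends as a C9-C2 distance of 1.51 Å at the product end of the path. Next bond. The second contact at the saddle point shows a C4-C8 distance of 2.31 Å at the transition state. For this distance, the forecast of 2.20 Å for C4-C8 was 0.11 Å too short, which counts as a hit. Its end value is a C4-C8 distance of 1.50 Å at the product end of the path.

Lengths are settled. How far has the bonding itself come? I need a definition before I go on: by bond order is meant the Wiberg bond order in the IAO basis, by charge the IAO charge, at B3LYP-D3(BJ)/def2-SVP. With that in hand, C9-C2 stands at 17% of its change in bond order at the transition state, and C4-C8 stands at 23% of its change in bond order. The triple bond of partner B appears with a C2-C8 bond order of 2.52. Within partner A I find a C4-N3 bond order of 1.38. One figure covers both new bonds: on average the two forming bonds stand at 20% of their change in bond order. As to where the saddle point lies along the path, the blind forecast that the transition state would be early holds: this is an early transition state.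

A glance at the electrons moved between the fragments: partner A has given up 0.10 e of charge at the transition state.

Only the energies remain. A convention comes before them: what follows is electronic energy at ωB97M-V/def2-TZVP on geometries from B3LYP-D3(BJ)/def2-SVP in the gas phase wherever nothing else is named, with each barrier counted from the separated molecules. The overall change from reactants to ring comes out as a -88.8 kcal/mol reaction energy in electronic energy between the separate, relaxed molecules of the two sides at ωB97M-V/def2-TZVP//B3LYP-D3(BJ)/def2-SVP in the gas phase. Then the climb. The calculation finds a 2.1 kcal/mol barrier in electronic energy above the separated molecules at ωB97M-V/def2-TZVP//B3LYP-D3(BJ)/def2-SVP in the gas phase. The blind forecast of 12.0 kcal/mol for the barrier in electronic energy above the separated molecules at ωB97M-V/def2-TZVP//B3LYP-D3(BJ)/def2-SVP in the gas phase was 9.9 kcal/mol too high.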